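Can you take me through this step, from the two molecules on the left to the ring on the right?

Gladly. Start with the groups that sit on the reacting atoms in the drawing: `CS[CH:1]=[C:7]=O.CCO[CH:3]=[CH2:8]>>CCO[C@@H:3]1[C:7](=O)[C@@H:1](SC)[CH2:8]1`. As drawn, from left to right, this step is a [2+2] cycloaddition of a ketene with an alkene to a cyclobutanone.

On the left stand two separate molecules. In the ketene, C1 is double-bonded to C7, and C7 is double-bonded in turn to the oxygen atom. C1 carries a methylthio group, joined through sulfur, and one hydrogen; C7 carries no hydrogen. In the alkene, C3 and C8 are the two ends of the double bond. C3 carries an ethoxy group, joined through oxygen, and one hydrogen, while C8 is a methylene end with two hydrogens.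

On the right stands one molecule, a four-membered ring with a ketone carbonyl in it. Two new bonds make that ring. C1-C8 forms, joining the sulfur-bearing carbon of the ketene to the methylene end of the alkene. C7-C3 forms, joining the carbonyl carbon to the ethoxy-bearing carbon. The two old double bonds between carbons are gone: C1-C7 drops to a single bond, and C3-C8 drops to a single bond. The methylthio group and the ethoxy group now stand on the two ring carbons on either side of the carbonyl carbon, and C1 and C3 are each drawn as stereocentres.

Each reaction energy is the difference between the separate, relaxed molecules of the two sides: what the product side has, less what the reactant side has; in this class two molecules become one; energies, geometries and harmonic frequencies alike come from B3LYP-D3(BJ)/def2-SVP, gas phase. This step has an electronic reaction energy of -22.7 kcal/mol; with zero-point energy it stands at -19.1 kcal/mol: a correction of +3.6 kcal/mol. The correction is a change in zero-point energy, the energy that every vibration keeps even at absolute zero: two molecules end as one, so free motion has turned into further vibrations, and the product side holds more zero-point energy. Taking every class together, over 22,029 computed steps in which two molecules become one, none larger than 28 non-hydrogen atoms, the middle one of the corrections is +4.5 kcal/mol; four in five stay between +3.4 kcal/mol and +5.6 kcal/mol; a step of an unknown class can go by this: add 4.5 kcal/mol to its electronic reaction energy, give or take 1.1 kcal/mol. That margin comes from the classes counted, most of them cycloadditions, and holds less often outside them. Counting this class alone, 85 steps give a median correction of +4.1 kcal/mol, four in five between +3.5 kcal/mol and +5.0 kcal/mol; the step told here stands inside that range. On a further step of the class the estimate of the reaction energy with zero-point energy is its electronic reaction energy plus 4.1 kcal/mol, give or take 0.9 kcal/mol, that range's farthest reach from its median; it is the correction's spread that the margin measures: how accurate the reaction energy is at this level is another matter. For this step the count of molecules alone leads to -18.2 kcal/mol, the calculation to -19.1 kcal/mol: a gap of 0.9 kcal/mol, inside the count's margin of 1.1 kcal/mol. By the class's rule the estimate is -22.7 kcal/mol plus 4.1 kcal/mol, or -18.6 kcal/mol: a gap of 0.5 kcal/mol to the computed -19.1 kcal/mol, inside that rule's margin of 0.9 kcal/mol; here the class's rule comes nearer.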